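How high is the pass between the two ends of this step?

The step is drawn as `Cc1ccc([C:9]2=[CH:6][O:7][C:8]2(C)C)cc1>>Cc1ccc([C:9]([CH:6]=[O:7])=[C:8](C)C)cc1`.

The step drawn here, read from left to right, is a four-electron ring opening of a 2H-oxete.

Which atoms and groups stand at the reacting centre? On the left is a four-membered ring of C9, C6, O7 and C8, with a double bond between C9 and C6. C6 carries one hydrogen. C9 carries a benzene ring, which has a methyl group opposite the point of attachment. C8 carries two methyl groups and is bonded to both O7 and C9.

Which bonds have to change? Comparing the two drawings, O7-C8 breaks and no new bond forms. The ring is gone on the right. O7-C6 rises to a double bond, C9-C8 rises to a double bond, and C6-C9 drops to a single bond.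

By bond order is meant the Wiberg bond order in the IAO basis, by charge the IAO charge, at B3LYP-D3(BJ)/def2-SVP. With those terms in place, the saddle point can be examined, beginning with the one bond that breaks. How long has O7-C8 become there? The ring starts with O7-C8 at 1.50 Å at the reactant end of the path, and the saddle point has O7-C8 at 2.08 Å at the transition state.

How far has that bond travelled in electronic terms? The calculation finds a bond order of 0.41 for O7-C8, and O7-C8 has made 58% of its change in bond order.

Where do the bonds around the ring stand at that same point? The optimised structure has a bond order of 1.42 for O7-C6, a bond order of 1.15 for C9-C8 and a bond order of 1.43 for C6-C9.

Does the breaking bond leave charge on one of its two atoms? For oxygen, the ring shows a charge of -0.37 e on O7 at the reactant end of the path, and the saddle point shows a charge of -0.46 e on O7 at the transition state. For carbon, the ring shows a charge of 0.26 e on C8 at the reactant end of the path, and the saddle point shows a charge of 0.27 e on C8 at the transition state.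

Does the path divide into separate stretches of bond change? Along the path the bonds change in one stage.

Where does the saddle point lie between the ring and the open form? As for its place on the path, this is a central transition state.

That leaves the pass itself. Energies are given in electronic energy at ωB97M-V/def2-TZVP//B3LYP-D3(BJ)/def2-SVP in the gas phase, unless something else is named, and a barrier is counted from the minimum at the reactant end of the path. To open, the ring has to cross a barrier above the minimum at the reactant end of the path, in electronic energy at ωB97M-V/def2-TZVP//B3LYP-D3(BJ)/def2-SVP in the gas phase that comes to 28.4 kcal/mol.

Where does the step end, once the pass is crossed? The open form closes the path with a -16.8 kcal/mol reaction energy between the minima at the two ends of the path, in electronic energy at ωB97M-V/def2-TZVP//B3LYP-D3(BJ)/def2-SVP in the gas phase.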